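In the five-membered ring of `[CH2:4]=[N+:2]1CCC(=O)[N-:8]1`, the methylene carbon C4 is joined by a double bond to the positively charged ring nitrogen N2, and the negatively charged ring nitrogen N8 stands between N2 and a ring carbonyl group. In `C[C:5]#[C:1]C=O`, the alkyne carbon C1 bears an aldehyde group and the alkyne carbon C5 bears a methyl group. The reaction as drawn is `O=C1CC[N+:2](=[CH2:4])[N-:8]1.C[C:5]#[C:1]C=O>>C[C:5]1=[C:1](C=O)[N:8]2C(=O)CC[N:2]2[CH2:4]1`. As drawn, from left to right, this step is a 1,3-dipolar cycloaddition of an azomethine imine to an alkyne. C4-C5 and N8-C1 are the new bonds, C4-N2 drops to a single bond, and C5-C1 drops to a double bond.

The forecaster reasoned that the aldehyde group would polarize the alkyne and lower its empty orbital, which should make it a well matched partner for the dipole. The forecaster thought the methyl group on C5 would be mildly donating. It judged that the unsubstituted methylene at C4 would offer small resistance. The forecaster argued that the ring would preorganize the dipole, and it thought the carbonyl next to N8 would take a little nucleophilicity away. The forecaster concluded that these points would keep the barrier down. For the overall energy, the forecaster reasoned that two pi bonds would give way to two strong new bonds. It expected the loss of the dipole's delocalization and the fused rings to trim that gain.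

Unless the sentence names something else, read every energy as electronic energy at ωB97M-V/def2-TZVP on geometries from B3LYP-D3(BJ)/def2-SVP in the gas phase and every barrier as measured from the separated molecules. The calculation gives a barrier of 9.7 kcal/mol in electronic energy above the separated molecules at ωB97M-V/def2-TZVP//B3LYP-D3(BJ)/def2-SVP in the gas phase. The blind forecast of 13.0 kcal/mol for the barrier in electronic energy above the separated molecules at ωB97M-V/def2-TZVP//B3LYP-D3(BJ)/def2-SVP in the gas phase lies 3.3 kcal/mol over the calculated value.

The first correction brings a barrier of 11.1 kcal/mol in electronic energy with zero-point energy above the separated molecules at ωB97M-V/def2-TZVP//B3LYP-D3(BJ)/def2-SVP in the gas phase. Enthalpy comes next, with a barrier of 10.4 kcal/mol in enthalpy above the separated molecules at ωB97M-V/def2-TZVP//B3LYP-D3(BJ)/def2-SVP in the gas phase. The harmonic treatment of free energy yields a barrier of 24.7 kcal/mol in free energy (harmonic, 1 atm) above the separated molecules at ωB97M-V/def2-TZVP//B3LYP-D3(BJ)/def2-SVP in the gas phase. The treatment of low modes after Grimme places each vibration's entropy between that of a harmonic oscillator and that of a free rotor, the softer vibrations lying closer to the rotor, while zero-point energy and enthalpy stay harmonic. With that treatment the figure is a barrier of 24.6 kcal/mol in free energy (low modes after Grimme, 1 atm) above the separated molecules at ωB97M-V/def2-TZVP//B3LYP-D3(BJ)/def2-SVP in the gas phase. A change of standard state leads to a barrier of 22.8 kcal/mol in free energy (harmonic, 1 M) above the separated molecules at ωB97M-V/def2-TZVP//B3LYP-D3(BJ)/def2-SVP in the gas phase. The same change under the low-mode treatment leads to a barrier of 22.7 kcal/mol in free energy (low modes after Grimme, 1 M) above the separated molecules at ωB97M-V/def2-TZVP//B3LYP-D3(BJ)/def2-SVP in the gas phase.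

The count can also start from the minimum at the reactant end of the path, where the two partners form a complex. From there the calculation has a barrier of 18.3 kcal/mol in electronic energy above the complex of the two partners at ωB97M-V/def2-TZVP//B3LYP-D3(BJ)/def2-SVP in the gas phase. Its free-energy counterpart is a barrier of 21.8 kcal/mol in free energy (harmonic, 1 M) above the complex of the two partners at ωB97M-V/def2-TZVP//B3LYP-D3(BJ)/def2-SVP in the gas phase. Counted from the complex of the two partners the barrier in electronic energy at B3LYP-D3(BJ)/def2-SVP in the gas phase is 10.2 kcal/mol higher than counted from the separated molecules. One caution: in a basis of this size each partner borrows the other's basis functions once the two are close, which lowers the complex and the transition state by a few kcal/mol against the separated molecules (basis-set superposition).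

The path ends with a reaction energy that comes to -46.6 kcal/mol in electronic energy between the minima at the two ends of the path at ωB97M-V/def2-TZVP//B3LYP-D3(BJ)/def2-SVP in the gas phase. The same two minima show a reaction energy that comes to -46.8 kcal/mol in electronic energy between the minima at the two ends of the path at B3LYP-D3(BJ)/def2-SVP in the gas phase. The two sides taken apart show a reaction energy that comes to -59.4 kcal/mol in electronic energy between the separate, relaxed molecules of the two sides at ωB97M-V/def2-TZVP//B3LYP-D3(BJ)/def2-SVP in the gas phase. The blind forecast of -48.0 kcal/mol for the reaction energy in electronic energy between the separate, relaxed molecules of the two sides at ωB97M-V/def2-TZVP//B3LYP-D3(BJ)/def2-SVP in the gas phase lies 11.4 kcal/mol over the calculated value.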